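What did the forecaster think on seeing the structures? The forecaster pictured an acyl group shifting from oxygen to a ring carbon while the three-membered ring opens. It reasoned that the reacting atoms would have to make a compact cyclic array. It thought that the migrating carbonyl carbon should be partly bonded to both of its partners at once.

What do the drawn structures themselves say? The reactant is `C[C:1]1([O:2][C:8](=O)C#N)C[CH2:7]1`, and the product is `C[C:1](C[CH2:7][C:8](=O)C#N)=[O:2]`. C1 carries a methyl group and sits in a cyclopropane ring beside the methylene carbon C7. O2 joins C1 to the carbonyl carbon C8, which bears a cyano group. Between reactant and product, C7-C8 forms, C1-C7 breaks and C8-O2 breaks. In the product O2 is the oxygen of a ketone on C1. The atoms C1, O2, C8 and C7 make a ring of four at the transition state.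

What would help the step, in the forecaster's view? The forecaster reasoned that the methyl group should steady positive charge building at C1. It thought that the cyano group would make C8 a good target for attack by C7. It expected a product well below the reactant.

How high did the forecaster put the barrier? The forecaster argued that the climb should nonetheless be a hard one, because three bonds would change at once around a small ring. It reasoned that the ester carbon-oxygen bond would be the strongest of them and should have to be largely broken.

What look did it give the transition state? The forecaster expected a balanced arrangement, with C8 about equally placed between its old and its new partner. It guessed that the ring bond would be stretched beyond its normal length, and that the new carbon-carbon bond should be somewhat longer than the stretched one.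

What does the geometry of the saddle point look like? The calculation gives 2.04 Å for C7-C8 and 1.89 Å for C1-C7 and 1.65 Å for C8-O2 at the transition state. By distance, C8 sits nearer to O2 than to C7, whereas the forecaster had placed it about equally between them.

How far has each bond changed there? A word on terms: by bond order is meant the Wiberg bond order in the IAO basis, by charge the IAO charge, at B3LYP-D3(BJ)/def2-SVP on the data set's geometries. On the three bonds in turn: C7-C8 has made 44% of its change in bond order at the transition state, C1-C7 has made 61% of its change in bond order, and C8-O2 has made 51% of its change in bond order. The calculation also gives a synchronicity of 0.91 at the transition state.

How is the charge spread over the four-membered ring? The calculation finds C7 with a charge of -0.34 e at the transition state, C1 with a charge of 0.41 e and C8 with a charge of 0.43 e.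

What convention do the energies keep? Here it is: unless something else is named, an energy here is an electronic energy at B3LYP-D3/TZVP in the gas phase, and a barrier is counted from the reactant as the data set optimised it on its own. The RGD1 data set reports no path followed from this saddle point at a DFT level; it assigned the saddle point to this reaction with a trained classifier; the energies, at B3LYP-D3/TZVP, are the set's own, and the bond orders and charges are ours, at B3LYP-D3(BJ)/def2-SVP on the set's geometries.

How high is the climb? The calculation gives a 61.0 kcal/mol barrier in electronic energy at B3LYP-D3/TZVP in the gas phase (above the reactant as the data set optimised it on its own).

Where does the product stand? The calculation gives a reaction energy in electronic energy at B3LYP-D3/TZVP in the gas phase (between the molecules of the two sides, each as the data set optimised it on its own) that comes to -18.9 kcal/mol.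

What does the way back cost? The calculation gives a reverse barrier of 79.9 kcal/mol in electronic energy at B3LYP-D3/TZVP in the gas phase (above the product as the data set optimised it on its own).

What became of the forecast, item by item? On the barrier: the blind forecast of 38.0 kcal/mol for the barrier in electronic energy at B3LYP-D3/TZVP in the gas phase (above the reactant as the data set optimised it on its own) lies 23.0 kcal/mol under the calculated value.

On the position of the saddle point: the blind forecast that the transition state would be central holds: the saddle point is central.

On the new carbon-carbon bond: the blind forecast of 2.20 Å for C7-C8 at the transition state is 0.16 Å longer than the calculated value.

On the ring bond: the forecast of 2.00 Å for C1-C7 is 0.11 Å longer than the calculated value and counts as a hit.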